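Question: in the step `OC(=O)[CH:9]N1C=CC(C=C1)C(=O)N/N=C/c1ccc(N(C)C)cc1.c1cc(S(=O)(=O)[CH:4]=[CH2:5])ccc1>>N(/N=C/c1ccc(N(C)C)cc1)C(C1C=CN([C@@H:9](C(O)=O)[CH2:5][CH:4]S(=O)(=O)c2ccccc2)C=C1)=O`, which bonds change, what does the transition state look like, and how high is the barrier?

In the substrate, C9 carries one hydrogen and the unpaired electron, and it is bonded to the ring nitrogen and to the carbon of the carboxylic acid group. In the phenyl vinyl sulfone, C4 bears the sulfonyl group, while C5 is the unsubstituted methylene end of the double bond.

The change drawn is an addition of a carbon radical to an alkene with an acceptor group.

C9-C5 is the one new bond as drawn, and no bond breaks. C5-C4 turns into a single bond, and the unpaired electron in the product sits on C4, next to the sulfur.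

How long are these two bonds at the saddle point? The optimised structure shows C9-C5 of length 2.04 Å at the saddle point and a C5-C4 distance of 1.38 Å at the transition state.

How does that second distance compare with the two minima? The alkene carbons show a C5-C4 separation of 1.32 Å in the path's first minimum, and then a C5-C4 distance of 1.49 Å at the product end of the path. Beside it stands a C9-C5 distance of 1.56 Å at the path's end.

What remains is the energy of the step. Both geometries and energies were taken from the neural network potential OrbMol v2. For the energies, gas-phase electronic energy is meant, counted from the two partners' complex. The addition has a barrier of 17.0 kcal/mol. For the whole step, the computation returns a 1.6 kcal/mol reaction energy, from one end of the path to the other. One arrangement and conformer of the partners was followed, and a lower one may exist. The potential was built to copy ωB97M-V/def2-TZVPD.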